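On seeing `[N-:5]=[N+:2]=[O:6].c1cc([C:9]#[CH:3])ccn1>>c1cc(-[c:9]2[o:6][n:2][n:5][cH:3]2)ccn1`, the forecaster thought that the three-atom molecule on the left would be a reluctant partner. The step drawn here, read from left to right, is a 1,3-dipolar cycloaddition of nitrous oxide to an alkyne. Partner A is `[N-:5]=[N+:2]=[O:6]`, which bears N2, N5 and O6, and partner B is `[CH:3]#[C:9]c1ccncc1`, which bears C3 and C9.

The drawing settles the connections. N2 stands in the middle of the three-atom chain, joined to N5 at one end and to O6 at the other. C3 and C9 are the two carbons of the triple bond: C3 carries a hydrogen, and C9 carries the pyridine ring. To reach the product, O6 must bond to C9 and N5 must bond to C3. Two bonds form, and a five-membered ring closes through C9, O6, N2, N5 and C3. The pyridine ring and the hydrogen on C3 stay where they are in the drawing.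

The forecaster reasoned that the terminal nitrogen would be a weak nucleophile and that the oxygen would hardly be one at all, a ranking that is probably mistaken, since the oxygen is usually taken to be the more nucleophilic end of nitrous oxide. It argued that the stiff cumulated double bonds should resist the bending needed to close a ring. The forecaster reasoned that the pyridyl group would lower the alkyne orbitals somewhat and that no strong push-pull activation would be on offer. Two molecules becoming one should also lose translational and rotational freedom, which should add to the cost in free energy. From all this the forecaster inferred a figure for the barrier.

The two new bonds were expected to differ. The forecaster reasoned that N5 should be the more nucleophilic end, following its probably mistaken ranking, and that C3 should be the easier carbon to reach. It expected N5-C3 to be the shorter of the two forming bonds at the transition state. The forecaster expected O6-C9 to stay noticeably longer, because O6 would, on that same ranking, be the poorer nucleophile and C9 would bear the aromatic ring. The forecaster judged that the ring closure would not run strongly downhill. It concluded that the transition state would sit midway along the path.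

Now to the calculation, starting with the shape of the path. The path runs in one stage, and its saddle point has a single imaginary frequency of 502i cm-1. In that motion, O6-C9 makes up 33% of the stretching of the two forming bonds in the imaginary mode, and N5-C3 makes up 67% of the stretching of the two forming bonds in the imaginary mode.

The nitrogen end comes next. The optimised structure has N5-C3 measuring 1.99 Å at the transition state. The forecast of 2.05 Å for N5-C3 was 0.06 Å too long, which counts as a hit. The oxygen end shows O6-C9 measuring 2.20 Å. The forecast of 2.30 Å for O6-C9 was 0.10 Å too long, which counts as a hit. For scale, the finished ring has O6-C9 measuring 1.34 Å at the product end of the path and N5-C3 measuring 1.37 Å.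

Distances tell only part of what a chemist wants from a structure, so bonding comes next. Charges are IAO charges and bond orders are Wiberg bond orders in the IAO basis, at B3LYP-D3(BJ)/def2-SVP. The new contacts carry O6-C9 with a bond order of 0.25 at the transition state and N5-C3 with a bond order of 0.40. The old bonds stand at O6-N2 with a bond order of 1.44, N2-N5 with a bond order of 2.11 and C9-C3 with a bond order of 2.43.

How far along the path is this structure? O6-C9 has made 22% of its change in bond order, and N5-C3 has made 32% of its change in bond order. The two forming bonds have made 27% of their change in bond order on average, and the calculation assigns a synchronicity of 0.81 at the transition state. The blind forecast that the transition state would be central does not hold: the transition state is early.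

Charge flow between the partners is the next thing to read. Partner A has taken up 0.09 e of charge at the transition state, and partner B has given up 0.09 e of charge at the transition state.

That leaves the energies. Energies are given in free energy (low modes after Grimme, 1 M) at ωB97M-V/def2-TZVP//B3LYP-D3(BJ)/def2-SVP in the gas phase, unless something else is named, and a barrier is counted from the separated molecules. Where does the cost of reaching the saddle point sit? The 29.3 kcal/mol of electronic energy to distort partner A, the 9.6 kcal/mol of electronic energy to distort partner B and the electronic interaction energy of -15.4 kcal/mol between them add up to the barrier of 23.5 kcal/mol in electronic energy above the separated molecules at B3LYP-D3(BJ)/def2-SVP in the gas phase. The balance for the whole step is a reaction energy in free energy (low modes after Grimme, 1 M) between the separate, relaxed molecules of the two sides at ωB97M-V/def2-TZVP//B3LYP-D3(BJ)/def2-SVP in the gas phase that comes to -32.8 kcal/mol. At this level, the ring closure runs further downhill than the forecaster expected.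

The height of the climb itself remains. With the saddle point and the minima on both sides kept as optimised at B3LYP-D3(BJ)/def2-SVP, the barrier in free energy (low modes after Grimme, 1 M) above the separated molecules in the gas phase comes to 32.6 kcal/mol at B3LYP-D3(BJ)/def2-SVP, 30.5 kcal/mol at B3LYP-D3(BJ)/6-31G(d), 38.5 kcal/mol at M06-2X/6-311+G(d,p), 32.9 kcal/mol at PBE0-D3(BJ)/def2-SVP and 38.2 kcal/mol at ωB97M-V/def2-TZVP. The blind forecast of 40.0 kcal/mol for the barrier in free energy (low modes after Grimme, 1 M) above the separated molecules at ωB97M-V/def2-TZVP//B3LYP-D3(BJ)/def2-SVP in the gas phase was 1.8 kcal/mol too high, which counts as a hit.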